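Let us start with what stands on the board. The small partner is `[H]/[C-:4]=[O+:9]/[H]`: C4 carries one hydrogen and a formal negative charge, and its neighbour O9 carries a hydrogen and a formal positive charge. The other partner is `C=C[O:3][C:6](=C)C`, an ether in which O3 links two alkenyl groups. On one side of O3 sits a plain vinyl group. On the other side sits C6, which bears a methyl group and a terminal methylene group. The product is `C=C[O:3][CH:4]([OH:9])[C:6](=C)C`. There C4 stands between O3 and C6, still holds its hydrogen, and O9 is now a hydroxyl oxygen on C4.

So we can list the changes by comparing the two drawings. C4-C6 forms. C4-O3 forms. C6-O3 breaks. The vinyl group on O3 and the methyl and methylene groups on C6 are drawn the same on both sides of the arrow. In effect C4 goes into the bond between O3 and C6, and the three reacting atoms C4, C6 and O3 make up a ring of three atoms at the transition state.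

That leaves us with several open questions. Where along the path does the transition state lie? Which of the three bonds has come further there? Does the path run in a single stage? And how high is the barrier?

We need our conventions on the board now: bond orders are Wiberg bond orders in the IAO basis and charges are IAO charges, and what follows is electronic energy at B3LYP-D3(BJ)/def2-SVP in the gas phase wherever nothing else is named, with each barrier counted from the complex of the two partners.

Let us walk from the reactant end and look at the triangle of C4, C6 and O3, asking how close C4 stands to each of its two new neighbours and what the ether bond looks like. The calculation gives us a point on the way up: at 25% of the stretch of the path in which the bonds change the electronic energy at B3LYP-D3(BJ)/def2-SVP in the gas phase is 22.4 kcal/mol above the complex of the two partners, with C4-C6 at 2.07 Å (bond order 0.27), C4-O3 at 2.10 Å (0.19), C6-O3 at 1.45 Å (0.88).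

Next we ask for the top of the path. According to the calculation, the transition state comes at 41% of the stretch of the path in which the bonds change, and judged by how far the bond changes have come, the transition state is early. How do the bonds compare at that place? The calculation tells us that at the transition state, C4-C6 is further along than C4-O3, and that C4-C6 is further along than C6-O3 at the transition state. As for the form of the profile, the path has a single stage.

Now the height. For the climb the calculation gives a barrier of 27.2 kcal/mol in electronic energy above the complex of the two partners at B3LYP-D3(BJ)/def2-SVP in the gas phase. With the energy recomputed on the same geometry we get a barrier of 29.7 kcal/mol in electronic energy above the complex of the two partners at ωB97M-V/def2-TZVP//B3LYP-D3(BJ)/def2-SVP in the gas phase.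

What remains is the far side of the top. There we look at the same three distances again, and in particular at what is left between C6 and O3 and at how the two bonds to C4 stand: at 76% of the stretch of the path in which the bonds change the electronic energy at B3LYP-D3(BJ)/def2-SVP in the gas phase is -9.5 kcal/mol above the complex of the two partners, with C4-C6 at 1.56 Å (bond order 0.96), C4-O3 at 1.71 Å (0.63), C6-O3 at 1.84 Å (0.19).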